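What do the drawn structures show? In the diene `[CH2:7]=[CH:1][C:8](=[CH2:4])C` a methyl group sits on C8, next to the methylene end C4, and the other methylene end is C7. In the dienophile `O=C/[CH:3]=[CH:5]/C(F)(F)F` the aldehyde group sits on C3 and the trifluoromethyl group on C5. The bonds C7-C3 and C4-C5 form, and the product `C[C:8]1=[CH:1][CH2:7][C@@H:3](C=O)[C@H:5](C(F)(F)F)[CH2:4]1` holds a ring of six carbon atoms. Within the diene, C1-C8 rises to a double bond, while C1-C7 and C4-C8 drop to single bonds, as does C3-C5 in the dienophile.

What would one expect for the energies? The forecaster reasoned that the aldehyde group and the trifluoromethyl group both pull electrons out of the alkene. It reasoned that the methyl group makes the diene richer in electrons, so that the barrier should lie below that of an unsubstituted pair. The forecaster thought that trading two pi bonds for two sigma bonds should release much energy.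

How are the energies quoted? By this convention: what follows is electronic energy at ωB97M-V/def2-TZVP on geometries from B3LYP-D3(BJ)/def2-SVP in the gas phase wherever nothing else is named, with each barrier counted from the separated molecules.

How high is the saddle point on that scale? The calculation gives a barrier of 13.0 kcal/mol in electronic energy above the separated molecules at ωB97M-V/def2-TZVP//B3LYP-D3(BJ)/def2-SVP in the gas phase. The blind forecast of 17.5 kcal/mol for the barrier in electronic energy above the separated molecules at ωB97M-V/def2-TZVP//B3LYP-D3(BJ)/def2-SVP in the gas phase came out 4.5 kcal/mol too high.

Where does the product lie? The optimised molecules yield a reaction energy in electronic energy between the separate, relaxed molecules of the two sides at ωB97M-V/def2-TZVP//B3LYP-D3(BJ)/def2-SVP in the gas phase that comes to -50.6 kcal/mol. On this second quantity, the blind forecast of -40.0 kcal/mol for the reaction energy in electronic energy between the separate, relaxed molecules of the two sides at ωB97M-V/def2-TZVP//B3LYP-D3(BJ)/def2-SVP in the gas phase came out 10.6 kcal/mol too high.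

What happens when the kind of energy changes? Zero-point energy is the vibrational energy that a molecule keeps even in its lowest vibrational state. With it included one finds a barrier of 14.6 kcal/mol in electronic energy with zero-point energy above the separated molecules at ωB97M-V/def2-TZVP//B3LYP-D3(BJ)/def2-SVP in the gas phase. The enthalpy comes next: going from electronic energy to enthalpy at B3LYP-D3(BJ)/def2-SVP in the gas phase moves the barrier, counted from the separated molecules, by 0.9 kcal/mol, which counts as about the same. For the free energy, going from electronic energy to free energy (harmonic, 1 atm) at B3LYP-D3(BJ)/def2-SVP in the gas phase raises the barrier, counted from the separated molecules, by 15.2 kcal/mol. With the low modes treated after Grimme and the standard state changed, the same saddle point shows a barrier of 26.7 kcal/mol in free energy (low modes after Grimme, 1 M) above the separated molecules at ωB97M-V/def2-TZVP//B3LYP-D3(BJ)/def2-SVP in the gas phase.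

From where else can the count start? The two partners form a complex, and from there the climb is a barrier of 14.2 kcal/mol in electronic energy above the complex of the two partners at ωB97M-V/def2-TZVP//B3LYP-D3(BJ)/def2-SVP in the gas phase.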